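`C[C@@:8]1([CH2:7][C:1]#N)C[NH:4]1`

The forecaster's first thought was of four atoms, C1, C7, C8 and N4, acting in one cyclic array. The structures themselves say what has to happen. In `C[C@@:8]1([CH2:7][C:1]#N)C[NH:4]1` the nitrogen N4 sits in a three-membered ring with C8, and C8 carries a methyl group and the methylene C7, which in turn holds the cyano carbon C1. In `C[C:8](C[NH:4][C:1]#N)=[CH2:7]` the cyano group is on nitrogen. So C1-N4 forms, C7-C1 breaks, C8-N4 breaks, and C8-C7 rises to a double bond.

How costly should such a step be? The forecaster reasoned that two sigma bonds would have to give way at once while their replacements were only partly made, and it reasoned that this should make the step demanding. Against that, the forecaster argued that opening the small ring should give energy back. It thought that the lone pair on nitrogen could start to bind the cyano carbon while the nitrile took up electron density, so that the cyano group would be a mobile migrant. The forecaster pictured the methyl group as a support for whatever character would develop on the ring carbon. Weighing these, the forecaster expected a barrier that would be softened by those helps. For the geometry, the forecaster assumed that the new bond to nitrogen and the opening ring bond would change jointly, and it expected both to be long at the saddle point. Bond making and bond breaking were thought to be about equally advanced, and the forecaster concluded that the transition state would be central.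

What has to be known to test this? To begin with, the geometry of the saddle point, where the reacting atoms form a ring of four atoms. For the new bond the optimised structure has a C1-N4 distance of 1.54 Å at the transition state, against a C1-N4 distance of 1.34 Å at the product end of the path. On that distance, the blind forecast of 1.95 Å for C1-N4 at the transition state came out 0.41 Å too long.

The next thing to ask about is the ring bond. It starts from a C8-N4 distance of 1.46 Å at the reactant end of the path, and the saddle point shows a C8-N4 distance of 1.81 Å at the transition state. The forecast of 2.05 Å for C8-N4 came out 0.24 Å too long. The bond that holds the cyano group to carbon completes the picture: it goes from a C7-C1 distance of 1.46 Å at the reactant end of the path to a C7-C1 distance of 1.62 Å at the transition state.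

Lengths alone do not tell how much bonding is left, which calls for bond orders, and these need a definition: by bond order is meant the Wiberg bond order in the IAO basis, by charge the IAO charge, at B3LYP-D3(BJ)/def2-SVP. At the saddle point the calculation finds a bond order of 0.77 for C1-N4 at the transition state, a bond order of 0.80 for C7-C1 and a bond order of 0.55 for C8-N4. The bond C8-C7 has a bond order of 1.08 for C8-C7. How far has each bond come on its own scale? C1-N4 stands at 64% of its change in bond order, C8-N4 stands at 43% of its change in bond order, and C7-C1 stands at 24% of its change in bond order. The forming bond is thus ahead of both breaking bonds, whereas the forecaster had expected making and breaking to be about equally advanced. As for the two bonds at the cyano carbon, at the transition state, C1-N4 is further along than C7-C1. The sequence on the way can be asked too: along the path C1-N4 changes before C7-C1, and along the path C8-N4 changes before C7-C1. The path has a single stage. Does nitrogen change its charge as it takes on the cyano group? The computed values are N4 with a charge of -0.42 e at the reactant end of the path and N4 with a charge of -0.29 e at the transition state. Then the question of where the saddle point lies overall: on average the three forming and breaking bonds stand at 44% of their change in bond order. Concerning its position, the blind forecast that the transition state would be central holds: the saddle point is central.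

What remains is the energy, and a convention has to be fixed beforehand: unless something else is named, an energy here is an electronic energy at ωB97M-V/def2-TZVP on geometries from B3LYP-D3(BJ)/def2-SVP in the gas phase, and a barrier is counted from the minimum at the reactant end of the path. Between the two ends the calculation gives a -1.7 kcal/mol reaction energy in electronic energy between the minima at the two ends of the path at ωB97M-V/def2-TZVP//B3LYP-D3(BJ)/def2-SVP in the gas phase. The climb to the four-atom ring comes out as a 69.4 kcal/mol barrier in electronic energy above the minimum at the reactant end of the path at ωB97M-V/def2-TZVP//B3LYP-D3(BJ)/def2-SVP in the gas phase. Set against this height, the blind forecast of 44.0 kcal/mol for the barrier in electronic energy above the minimum at the reactant end of the path at ωB97M-V/def2-TZVP//B3LYP-D3(BJ)/def2-SVP in the gas phase came out 25.4 kcal/mol too low.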